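Which bonds have to be made and broken in `CO[B:2](OC)[CH2:6]/[CH:5]=[CH:9]/C.FC(F)[CH:7]=[O:1]>>CO[B:2](OC)[O:1][C@@H:7](C(F)F)[C@H:9](C)[CH:5]=[CH2:6]`? Two bonds form: C9-C7 joins a carbon of the chain to the carbonyl carbon, and B2-O1 joins boron to the carbonyl oxygen. One bond breaks: C6-B2, which ties the chain to boron.

What becomes of the double bonds? The double bond of the chain shifts by one position: C9-C5 drops to a single bond, and C5-C6 rises to a double bond. The carbonyl group gives up its double bond as well: O1-C7 drops to a single bond.

Which atoms of the two molecules meet? The boron compound carries a chain of three carbons, C6, C5 and C9, with boron on C6 and a methyl group on C9. The new carbon-carbon bond stands at C9, the end of the chain away from boron. The aldehyde offers C7, which carries a hydrogen and the difluoromethyl group, and O1, which is bound to C7 alone.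

Where does each group finish? Boron keeps its two methoxy groups and takes O1 as its third oxygen. C6 finishes as the terminal methylene of a vinyl group. C9 carries its methyl group, a hydrogen, C5 and C7. C7 carries the difluoromethyl group, a hydrogen, O1 and C9. As drawn, C7 and C9 are neighbouring stereocentres in the product.

What shape do the reacting atoms take? Go round them in turn: B2, C6, C5, C9, C7, O1, and back to B2. At the saddle point they form a ring of six atoms, and the shape of that ring is a boat.

How high is that saddle point?

No structure was relaxed in a solvent: each number there rests on single points at the gas-phase geometries and is set against the gas phase; energies are electronic, at B3LYP-D3(BJ)/def2-SVP, the barrier counted from the complex of the two partners; 0.5 kcal/mol or less counts as about the same. The calculation finds a barrier of 13.4 kcal/mol in the gas phase.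

The conductor-like model lowers the barrier by 1.0 kcal/mol in acetonitrile and lowers it by 0.5 kcal/mol in toluene: the second counts as about the same as in the gas phase. SMD lowers the barrier by 0.9 kcal/mol in acetonitrile and lowers it by 0.3 kcal/mol in toluene: the second counts as about the same as in the gas phase. Which of the two continuum models is used, the conductor-like one or SMD, moves the barrier by no more than 0.5 kcal/mol for either solvent.

Charges are IAO charges. The labelled atoms as drawn are boron B2, the carbonyl oxygen O1, the carbonyl carbon C7 and the chain carbons C5, C6 and C9, and at them C9-C7 forms, B2-O1 forms, C6-B2 breaks, C5-C6 rises to a double bond, C9-C5 drops to a single bond and O1-C7 drops to a single bond. At the transition state the labelled atoms bear 0.22 e less charge, signs aside, than at the reactant end of the path. In every 100 steps computed alike whose labelled atoms bear over 0.10 e less charge, signs aside, at the transition state, acetonitrile in the conductor-like model lowers the barrier in 31, raises it in 34 and leaves it about the same in 35: this step belongs to the 31 with the lower barrier; in SMD acetonitrile lowers this step's barrier.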